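In `COC(=O)[C:1]1=[C:7](N(C)C(C)=O)[C@@H:5]2O[C@H:3]1[CH:9]=[CH:8]2>>COC(=O)[c:1]1[c:7](N(C)C(C)=O)[cH:5]o[cH:3]1.[CH:8]#[CH:9]`, two bonds have to be broken, C5-C8 and C3-C9, and no bond has to be made between atoms that stand unbonded in the reactant. As drawn, from left to right, this step is a retro-Diels-Alder loss of an alkyne from a 7-oxanorbornadiene to a furan.

The reactant `COC(=O)[C:1]1=[C:7](N(C)C(C)=O)[C@H:5]2[CH:8]=[CH:9][C@@H:3]1O2` is bicyclic. Its six-membered carbon ring runs through C1, C7, C5, C8, C9 and C3, and a single oxygen atom bridges C3 and C5, the two bridgehead carbons, each of which carries one hydrogen. This carbon ring holds two double bonds as drawn, C7-C1 and C9-C8. The first of these is the substituted one: C1 bears a methyl ester group, and C7 bears an amide nitrogen, which in turn carries one methyl group and one acetyl group. C8 and C9 bear one hydrogen each and no other substituent.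

C5-C8 breaks, and C3-C9 breaks in the same step, and these two cuts free the two-carbon unit of C8 and C9 from the bicycle. C9-C8 rises to a triple bond, and that unit is acetylene, `C#C`. In the remaining skeleton, C5-C7 rises to a double bond, C1-C3 rises to a double bond, and C7-C1 drops to a single bond. The two carbon-oxygen bonds of the bridge stay in place throughout. What is new in `COC(=O)[c:1]1[cH:3]o[cH:5][c:7]1N(C)C(C)=O` is a five-membered furan ring, closed by the former bridge oxygen, with hydrogen on C3 and C5, the ester group on C1 and the amide nitrogen on C7.

In this class one molecule passes through the saddle point; level, geometries and harmonic frequencies: B3LYP-D3(BJ)/def2-SVP, gas phase; both barriers count from the reactant at its lowest located minimum. The energy that vibrations keep at absolute zero, the zero-point energy, differs between starting point and saddle point: that difference is added. The barrier goes from 41.6 kcal/mol in electronic energy to 38.2 kcal/mol with zero-point energy: by -3.4 kcal/mol. In the 196 reactions counted for this class the median correction is -2.9 kcal/mol, four in five from -3.4 kcal/mol to -2.3 kcal/mol. A margin of 0.6 kcal/mol around the electronic barrier less 2.9 kcal/mol took in at least four in five of these reactions: keep it for a further reaction. What the median correction gives here, 38.7 kcal/mol, misses the computed 38.2 kcal/mol by 0.5 kcal/mol: inside the margin.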